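What the forecaster could see was the drawn reaction, `C[CH:9](O)O.N=[C:4]=[O:8]>>[H]/N=[C:4](/[OH:8])[C:9](C)(O)O`, together with the list of bonds that change, the level and the medium; what stayed hidden was every number of the calculation. Partner A is `C[CH:9](O)O`, which bears H9 and C9, and partner B is `N=[C:4]=[O:8]`, which bears C4 and O8. As drawn, C9 carries a methyl group, two hydroxyl groups and H9, while C4 is the central carbon of the cumulene, bonded to the nitrogen and to O8. C9-C4 forms, H9-O8 forms, C9-H9 breaks, and C4-O8 drops to a single bond. At the transition state the reacting atoms form a ring of four atoms.

The forecaster pictured C9 attacking C4 while H9 migrated directly to O8. It reasoned that the two hydroxyl groups would make H9 willing to leave with hydride-like character and would stabilize the carbon left behind. The forecaster judged C4 strongly electrophilic, and it reasoned, mistakenly, that the nitrogen lone pair would accept the developing negative charge; a lone pair is already filled, and the acceptor is a π* orbital of the cumulene. The forecaster thought that poor orbital alignment and a small ring angle at the migrating hydrogen would exact a price, and it argued that the product would give up the cumulene stabilization. Those costs should weigh against the help from the substitution at C9 and from the activated cumulene. The forecaster expected the hydrogen to stand roughly midway between C9 and O8, and it assumed that the new carbon-carbon bond would still be long. It concluded that the transition state would be central, with the hydrogen partly transferred and the carbon-carbon bond partly made.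

The calculation locates a saddle point with a single imaginary frequency of 2186i cm-1, and the path runs in one stage. How high is the climb to this ring of four atoms? For the energies, barriers are counted from the complex of the two partners; unless something else is named they are given in electronic energy, in the gas phase, at M06-2X/def2-TZVP//B3LYP-D3(BJ)/def2-SVP. On the geometries optimised at B3LYP-D3(BJ)/def2-SVP, the saddle point's and those of the minima on both sides, the barrier in electronic energy above the complex of the two partners in the gas phase comes to 89.6 kcal/mol at B3LYP-D3(BJ)/def2-SVP, 90.3 kcal/mol at ωB97M-V/def2-TZVP and 90.5 kcal/mol at M06-2X/def2-TZVP. The blind forecast of 48.0 kcal/mol for the barrier in electronic energy above the complex of the two partners at M06-2X/def2-TZVP//B3LYP-D3(BJ)/def2-SVP in the gas phase was 42.5 kcal/mol too low. Between the two ends of the path stands a reaction energy of 4.8 kcal/mol in electronic energy between the minima at the two ends of the path at M06-2X/def2-TZVP//B3LYP-D3(BJ)/def2-SVP in the gas phase.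

What does it cost to bring each molecule into its shape at the saddle point? The electronic distortion energy of partner A at B3LYP-D3(BJ)/def2-SVP in the gas phase, 47.9 kcal/mol, is larger than that of partner B, 21.4 kcal/mol. The same analysis gives an electronic interaction energy of 10.2 kcal/mol between the two distorted partners at the transition state at B3LYP-D3(BJ)/def2-SVP in the gas phase.

The geometry comes next, starting with the new bond between the two carbons. C9-C4 ends as a C9-C4 distance of 1.54 Å at the product end of the path and stands at a C9-C4 distance of 2.09 Å at the transition state. The forecast of 2.10 Å for C9-C4 was 0.01 Å too long, which counts as a hit. The bond that receives the hydrogen ends as an H9-O8 distance of 0.97 Å at the product end of the path and stands at an H9-O8 distance of 1.26 Å at the transition state. The forecast of 1.30 Å for H9-O8 was 0.04 Å too long, which counts as a hit. The bond that breaks starts from a C9-H9 distance of 1.11 Å at the reactant end of the path and reaches a C9-H9 distance of 1.48 Å at the transition state. In the imaginary mode the motion belongs to the hydrogen: of the stretching of the three forming and breaking bonds in the imaginary mode, C9-H9 makes up 60%, and of the stretching of the three forming and breaking bonds in the imaginary mode, H9-O8 makes up 39%.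

Electronic structure is the remaining question, and for it charges are IAO charges and bond orders are Wiberg bond orders in the IAO basis, at B3LYP-D3(BJ)/def2-SVP. The bond order of C9-C4 at the transition state, 0.32, and that of H9-O8, 0.32, are about the same. The two other changing bonds show a C9-H9 bond order of 0.27 at the transition state and a C4-O8 bond order of 1.34. Charge passes between the molecules: partner A has given up 0.22 e of charge at the transition state, and partner B has taken up 0.22 e of charge at the transition state. On the frontier orbitals, the gap from the HOMO of partner B to the LUMO of partner A at B3LYP-D3(BJ)/def2-SVP, 9.7 eV, is larger than the gap from the HOMO of partner A to the LUMO of partner B at B3LYP-D3(BJ)/def2-SVP, 7.7 eV.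

How far has each bond come? C9-C4 has covered 35% of the way to its product bond order at the transition state, and H9-O8 has covered 40% of the way to its product bond order. C9-H9 has covered 71% of the way to its product bond order. On average the three forming and breaking bonds stand at 49% of their change in bond order, with a synchronicity of 0.77 at the transition state. As for the position of the saddle point on the path, the blind forecast that the transition state would be central holds: this is a central transition state.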